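How high is the barrier of this step, and what exactly does that number count?

Let us start with the reactant, `O=[c:2]1[o:6][n:4][c:8](-[c:5]2ccc(-c3cccc(Cl)c3)o2)[o:3]1`, and read the groups around the reacting atoms. It holds a five-membered ring in which C2 carries a carbonyl oxygen outside the ring and is bonded to O6 and O3. O6 is joined to N4, N4 to C8, and C8 back to O3. C8 carries a furan ring, attached through its carbon C5, and another carbon of that furan, the one beside the furan oxygen, carries a chlorophenyl group.

The whole step runs `O=[c:2]1[o:6][n:4][c:8](-[c:5]2ccc(-c3cccc(Cl)c3)o2)[o:3]1>>O=[C:2]=[O:6].Clc1cccc(-c2cc[c:5]([N:4]=[C:8]=[O:3])o2)c1`. As drawn, from left to right, this step is a loss of carbon dioxide from a dioxazolone to an isocyanate (the Lossen type).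

Reading across the arrow, C5-N4 forms, while C5-C8, N4-O6 and C2-O3 break. C2 and O6 leave as carbon dioxide, and N4, C8 and O3 stay on C5 as the isocyanate group. C8-O3 and O6-C2 each rise to a double bond.

That drawing raises plain questions. How high is the saddle point between the two sides? From which point on the reactant side is it counted? Does the number stay when the level of theory changes? Does the medium shift it?

We need a convention before any energy: unless something else is named, barriers are counted from the reactant at its lowest located minimum and given in electronic energy, in the gas phase, at ωB97M-V/def2-TZVP//B3LYP-D3(BJ)/def2-SVP. For this saddle point the calculation gives a 43.7 kcal/mol barrier at ωB97M-V/def2-TZVP//B3LYP-D3(BJ)/def2-SVP in the gas phase, in electronic energy, above the reactant at its lowest located minimum.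

Only one molecule stands left of the arrow, so the question of the starting point concerns that molecule alone. The path from the saddle point ends, on the reactant side, at a minimum of its own, and this is a second place to start the count. The same saddle point carries a 42.9 kcal/mol barrier at ωB97M-V/def2-TZVP//B3LYP-D3(BJ)/def2-SVP in the gas phase, in electronic energy, above the minimum at the reactant end of the path.

Now hold the structures still and vary the level of theory. In the calculation, on the geometries optimised at B3LYP-D3(BJ)/def2-SVP, the saddle point's and those of the minima on both sides, the barrier in electronic energy above the reactant at its lowest located minimum in the gas phase comes to 39.9 kcal/mol at B3LYP-D3(BJ)/def2-SVP, 38.8 kcal/mol at B3LYP/6-31G(d), 48.4 kcal/mol at M06-2X/def2-TZVP, 44.5 kcal/mol at ωB97X-D/def2-TZVP and 43.7 kcal/mol at ωB97M-V/def2-TZVP.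

Next, set each one beside the level that made the geometries. From B3LYP-D3(BJ)/def2-SVP to B3LYP/6-31G(d)//B3LYP-D3(BJ)/def2-SVP the barrier, counted from the reactant at its lowest located minimum, falls by 1.1 kcal/mol; both barriers are in electronic energy in the gas phase. In the same comparison, from B3LYP-D3(BJ)/def2-SVP to M06-2X/def2-TZVP//B3LYP-D3(BJ)/def2-SVP the barrier, counted from the reactant at its lowest located minimum, rises by 8.5 kcal/mol; both barriers are in electronic energy in the gas phase. Likewise, from B3LYP-D3(BJ)/def2-SVP to ωB97X-D/def2-TZVP//B3LYP-D3(BJ)/def2-SVP the barrier, counted from the reactant at its lowest located minimum, rises by 4.6 kcal/mol; both barriers are in electronic energy in the gas phase.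

One open question remains. Going from the gas phase to a conductor-like polarizable continuum model of acetonitrile at B3LYP-D3(BJ)/def2-SVP, in electronic energy, lowers the barrier, counted from the reactant at its lowest located minimum, by 1.1 kcal/mol. Next, going from the gas phase to the SMD (solvation model based on density) continuum model of acetonitrile at B3LYP-D3(BJ)/def2-SVP, in electronic energy, lowers the barrier, counted from the reactant at its lowest located minimum, by 1.4 kcal/mol. Then going from the gas phase to a conductor-like polarizable continuum model of toluene at B3LYP-D3(BJ)/def2-SVP, in electronic energy, moves the barrier, counted from the reactant at its lowest located minimum, by 0.5 kcal/mol: the two values count as about the same. Finally, going from the gas phase to the SMD (solvation model based on density) continuum model of toluene at B3LYP-D3(BJ)/def2-SVP, in electronic energy, moves the barrier, counted from the reactant at its lowest located minimum, by 0.7 kcal/mol: the two values count as about the same.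

Where does the step lead? The step shows a reaction energy of -48.3 kcal/mol at B3LYP-D3(BJ)/def2-SVP in the gas phase, in electronic energy, between the minima at the two ends of the path. The path has a reaction energy of -43.6 kcal/mol at ωB97M-V/def2-TZVP//B3LYP-D3(BJ)/def2-SVP in the gas phase, in electronic energy, between the minima at the two ends of the path.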